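`CCC[N:7]1[CH2:9][CH2:1][C:5]1=O`

Which bonds change when this beta-lactam comes apart, and how much does its barrier depend on the calculation behind it?

The bonds to look at are C1-C5 and C9-N7, and both stand in the reaction as drawn: `CCC[N:7]1[CH2:9][CH2:1][C:5]1=O>>CCC[N:7]=[C:5]=O.[CH2:9]=[CH2:1]`. As drawn, from left to right, this step is a [2+2] cycloreversion of a beta-lactam to an alkene and an isocyanate. The reactant, `CCC[N:7]1[CH2:9][CH2:1][C:5]1=O`, is a four-membered ring built from N7, C5, C1 and C9. N7 is the ring nitrogen and carries a propyl group, C5 is the carbonyl carbon with its oxygen, and C1 and C9 are the two methylene carbons. Breaking C1-C5 and C9-N7 cuts the ring across two opposite sides. In the products, C1-C9 rises to a double bond in ethene, `C=C`, and N7-C5 rises to a double bond in propyl isocyanate, `CCC[N:7]=[C:5]=O`, where C5 now bears two double bonds, one to N7 and one to oxygen.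

On geometries from B3LYP-D3(BJ)/def2-SVP throughout: electronic energies in the gas phase, with barriers from the reactant at its lowest located minimum. 59.3 kcal/mol at B3LYP-D3(BJ)/def2-SVP, 61.1 kcal/mol at ωB97M-V/def2-TZVP: this step's barrier moves by +1.8 kcal/mol between the two. The median move among 46 steps of its class computed alike is +2.3 kcal/mol; eight of ten are found in the span from +1.4 kcal/mol to +4.7 kcal/mol: this step lies inside that span. The median move of the class, +2.3 kcal/mol, falls short of the allowance in size, so the allowance weighs more; for a next step computed alike expect the barrier at ωB97M-V/def2-TZVP within 2.4 kcal/mol of its barrier at B3LYP-D3(BJ)/def2-SVP plus the class's median: eight of ten or more of the steps counted came within the allowance. Taken as it is, this step's barrier at B3LYP-D3(BJ)/def2-SVP misses the one at ωB97M-V/def2-TZVP by 1.8 kcal/mol; counting the median in, the sum is 61.6 kcal/mol, the distance 0.5 kcal/mol: within the allowance. The 46 steps counted include this step.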